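`c1ccc([C:2]#[N+:7][CH2-:4])cc1.NC(=O)[CH:1]=[CH2:3]`

A phenyl ring sits on C2 of `c1ccc([C:2]#[N+:7][CH2-:4])cc1`, and an amide group sits on C1 of `NC(=O)[CH:1]=[CH2:3]`, whose other alkene carbon, C3, is a terminal methylene. The step as drawn is `c1ccc([C:2]#[N+:7][CH2-:4])cc1.NC(=O)[CH:1]=[CH2:3]>>NC(=O)[C@@H:1]1[CH2:4][N:7]=[C:2](c2ccccc2)[CH2:3]1`. As drawn, from left to right, this step is a 1,3-dipolar cycloaddition of a nitrile ylide to an alkene. In the ylide, C2, N7 and C4 form an open chain: C2 is triply bonded to N7, N7 bears a formal positive charge, and C4 is a methylene carbon with a formal negative charge. The alkene carbon C1 carries one hydrogen besides the amide group. The product `NC(=O)[C@@H:1]1[CH2:4][N:7]=[C:2](c2ccccc2)[CH2:3]1` is a neutral molecule with a five-membered ring made up of C1, C4, N7, C2 and C3. Two bonds form: C2-C3 forms between the phenyl-bearing carbon and the methylene end of the alkene, and C4-C1 forms between the methylene carbon of the ylide and the amide-bearing carbon. The alkene double bond C3-C1 drops to a single bond. The triple bond at C2 is drawn in the product as a ring double bond to N7. No atom pair bonded in the reactants is separated in the product. C1 is a stereocentre in the product, drawn with one configuration. A reaction energy is the difference between the separate, relaxed molecules of the two sides; one set of geometries, optimised at B3LYP-D3(BJ)/def2-SVP, serves both levels; the comparison is of electronic energies in the gas phase. This step's reaction energy is -72.5 kcal/mol at B3LYP-D3(BJ)/def2-SVP and -67.4 kcal/mol at B3LYP-D3(BJ)/def2-TZVP: the reaction energy shifts by +5.1 kcal/mol. Within the class, over 262 counted steps, the median shift is +4.9 kcal/mol, with eight of ten between +4.1 kcal/mol and +5.8 kcal/mol; this step is among those counted and lies inside that span. For a further step in this class, add 4.9 kcal/mol to its reaction energy at B3LYP-D3(BJ)/def2-SVP to estimate the one at B3LYP-D3(BJ)/def2-TZVP, allowing 0.9 kcal/mol, that span's farthest reach from its median; such a margin covers the move from one level to the other and says nothing of the error left at the second. On this step: -72.5 kcal/mol plus 4.9 kcal/mol gives -67.6 kcal/mol; at B3LYP-D3(BJ)/def2-TZVP the calculation gives -67.4 kcal/mol, a gap of 0.2 kcal/mol, inside the margin. B3LYP-D3(BJ)/def2-TZVP puts this step's reaction energy too high: on the same geometries ωB97M-V/def2-TZVP gives -78.7 kcal/mol.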